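The groups on the reacting atoms can be read off the drawing: `[CH:6]#[N+:3][CH2-:8].CCS[CH:1]=[CH2:9]>>CCS[C@H:1]1[CH:6]=[N:3][CH2:8][CH2:9]1`. The step drawn here, read from left to right, is a 1,3-dipolar cycloaddition of a nitrile ylide to an alkene. In the ylide `[CH:6]#[N+:3][CH2-:8]`, C6 is a terminal carbon bearing one hydrogen and joined by a triple bond to N3, which carries the formal positive charge; N3 is also bonded to C8, a methylene end with the formal negative charge. In the alkene `CCS[CH:1]=[CH2:9]`, C1 bears one hydrogen and an ethylthio group attached through sulfur, and C9 is an unsubstituted methylene end. Two bonds form, C6-C1 and C8-C9, and C1-C9 drops to a single bond. The product `CCS[C@H:1]1[CH:6]=[N:3][CH2:8][CH2:9]1` has a new five-membered ring of C1, C6, N3, C8 and C9, with a carbon-nitrogen double bond between C6 and N3 and the ethylthio group on C1. The geometries come from B3LYP-D3(BJ)/def2-SVP; the barriers, electronic energies in the gas phase, count from the separated molecules. From B3LYP-D3(BJ)/def2-SVP to B3LYP-D3(BJ)/def2-TZVP this step's barrier goes from 4.4 kcal/mol to 6.0 kcal/mol: by +1.6 kcal/mol. The class's own record, 105 steps computed alike: a median move of +1.8 kcal/mol, eight of ten from +1.4 kcal/mol to +2.2 kcal/mol: this step lies inside that span. The barrier at B3LYP-D3(BJ)/def2-TZVP of a next step computed alike is estimated by its barrier at B3LYP-D3(BJ)/def2-SVP with the class's median added, give or take 0.4 kcal/mol: in the class itself that held for eight of ten or more of the steps. If nothing is added, this step's barrier at B3LYP-D3(BJ)/def2-SVP is 1.6 kcal/mol off the one at B3LYP-D3(BJ)/def2-TZVP; the class's median added gives a sum of 6.2 kcal/mol, 0.2 kcal/mol away: within the allowance. This step is itself among the 105 steps counted.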